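`C1CC([C@H:1]([O:6][CH:5]=[CH2:8])[CH:4]=[CH2:7])C1`

Student: When somebody quotes the barrier of this rearrangement, how far does the number depend on the level it was obtained at?

Let us begin with the bonds. One bond forms, C8-C7, which joins the two methylene ends of the molecule. One bond breaks, O6-C1, the link between the ether oxygen and the carbon that carries the cyclobutyl ring. Around these two changes the remaining bonds adjust. C5-O6 rises to a double bond, and C1-C4 rises to a double bond. C8-C5 drops to a single bond, and C4-C7 drops to a single bond. Written out, the step is `C1CC([C@H:1]([O:6][CH:5]=[CH2:8])[CH:4]=[CH2:7])C1>>C1CC(/[CH:1]=[CH:4]\[CH2:7][CH2:8][CH:5]=[O:6])C1`. The reactant `[CH2:8]=[CH:5][O:6][C@H:1]([CH:4]=[CH2:7])C1CCC1` has a vinyl group on O6 and another vinyl group on C1. The product `[O:6]=[CH:5][CH2:8][CH2:7]/[CH:4]=[CH:1]\C1CCC1` is an aldehyde with an alkene between C1 and C4. The cyclobutyl ring is a ring of four carbons on both sides of the arrow and takes no part in the change.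

Follow the atoms round: C1, O6, C5, C8, C7, C4 and back to C1. At the saddle point these reacting atoms form a ring of six atoms, and the optimised structure has it in the boat shape.

Now your question needs an energy, and an energy needs a convention. For what comes next, the level is B3LYP-D3(BJ)/def2-SVP in the gas phase and the energies are given in electronic energy, unless something else is named; a barrier is counted from the reactant at its lowest located minimum. The saddle point and the minima on both sides of it were optimised at that level. Every other level is a single point on those geometries.

How high is the barrier at the geometry's own level, and what does the step give back? The climb to the boat saddle point comes out as a 29.9 kcal/mol barrier in electronic energy above the reactant at its lowest located minimum at B3LYP-D3(BJ)/def2-SVP in the gas phase. For the whole step the calculation finds a -16.4 kcal/mol reaction energy in electronic energy between the separate, relaxed molecules of the two sides at B3LYP-D3(BJ)/def2-SVP in the gas phase.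

What happens when the basis set alone is exchanged? The single points yield a 28.6 kcal/mol barrier in electronic energy above the reactant at its lowest located minimum at B3LYP-D3(BJ)/def2-TZVP//B3LYP-D3(BJ)/def2-SVP in the gas phase. As for the shift, going from B3LYP-D3(BJ)/def2-SVP to B3LYP-D3(BJ)/def2-TZVP//B3LYP-D3(BJ)/def2-SVP, in electronic energy in the gas phase, lowers the barrier, counted from the reactant at its lowest located minimum, by 1.3 kcal/mol. The aldehyde then lies at a -16.4 kcal/mol reaction energy in electronic energy between the separate, relaxed molecules of the two sides at B3LYP-D3(BJ)/def2-TZVP//B3LYP-D3(BJ)/def2-SVP in the gas phase.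

Next, which numbers appear with the other functional and the starting basis set? Here the result is a 37.9 kcal/mol barrier in electronic energy above the reactant at its lowest located minimum at ωB97X-D/def2-SVP//B3LYP-D3(BJ)/def2-SVP in the gas phase. Against the geometry's own level, going from B3LYP-D3(BJ)/def2-SVP to ωB97X-D/def2-SVP//B3LYP-D3(BJ)/def2-SVP, in electronic energy in the gas phase, raises the barrier, counted from the reactant at its lowest located minimum, by 7.9 kcal/mol. The step as a whole has a -17.6 kcal/mol reaction energy in electronic energy between the separate, relaxed molecules of the two sides at ωB97X-D/def2-SVP//B3LYP-D3(BJ)/def2-SVP in the gas phase.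

One combination remains. It carries a 36.6 kcal/mol barrier in electronic energy above the reactant at its lowest located minimum at ωB97X-D/def2-TZVP//B3LYP-D3(BJ)/def2-SVP in the gas phase, and beside it stands a -17.5 kcal/mol reaction energy in electronic energy between the separate, relaxed molecules of the two sides at ωB97X-D/def2-TZVP//B3LYP-D3(BJ)/def2-SVP in the gas phase. For this level too the shift is stated outright: going from B3LYP-D3(BJ)/def2-SVP to ωB97X-D/def2-TZVP//B3LYP-D3(BJ)/def2-SVP, in electronic energy in the gas phase, raises the barrier, counted from the reactant at its lowest located minimum, by 6.7 kcal/mol.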